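A methyl group on one ring carbon and a phenyl ring with a nitro group on its neighbour are the first things to read off the drawing: `C[C:3]1=[C:7](c2cccc([N+](=O)[O-])c2)[CH2:6][C:4](=O)[O:2][CH2:8]1>>C[C:3]([C:7](c1cccc([N+](=O)[O-])c1)=[CH2:6])=[CH2:8].O=[C:4]=[O:2]`. The step drawn here, read from left to right, is a retro-hetero-Diels-Alder loss of carbon dioxide from a 3,6-dihydro-2-pyranone to a diene. The reactant `C[C:3]1=[C:7](c2cccc([N+](=O)[O-])c2)[CH2:6][C:4](=O)[O:2][CH2:8]1` has a six-membered ring of five carbons and one oxygen. C3 carries the methyl group and C7 carries the aryl ring, whose nitro group stands in the meta position, and a double bond joins C3 to C7. C6 and C8 are both methylene carbons. C6 stands between C7 and the carbonyl carbon C4, while C8 stands between C3 and the ring oxygen O2. C4 and O2 belong to the ester group, and the carbonyl oxygen on C4 lies outside the ring. Two molecules stand on the product side. One is the diene `[CH2:8]=[C:3](C)[C:7](=[CH2:6])c1cccc([N+](=O)[O-])c1`, a chain of four carbons running C8, C3, C7, C6, with C8 and C6 as its methylene ends. The other is carbon dioxide, `O=[C:4]=[O:2]`, made up of C4, O2 and the carbonyl oxygen of the reactant. Two bonds break: C6-C4 and C8-O2. The ring opens at these two places, and no bond forms between atoms that stood apart in the reactant. C6-C7 rises to a double bond, and C3-C8 rises to a double bond. O2-C4 rises to a double bond as well. C7-C3 drops to a single bond. Electronic energies in the gas phase are used throughout; reaction energies are differences between the separate, relaxed molecules of the two sides; the geometries come from B3LYP-D3(BJ)/def2-SVP and stay the same at both levels. The reaction energy of this step is -0.3 kcal/mol at B3LYP/def2-SVP, 3.9 kcal/mol at B3LYP-D3(BJ)/def2-SVP, a shift of +4.2 kcal/mol; so the reaction energy changes sign with the level. Within the class, over 492 counted steps, the shift has a median of +4.3 kcal/mol, eight of ten from +3.6 kcal/mol to +5.9 kcal/mol; this step, one of those counted, lies inside that span. For a further step of this class, its reaction energy at B3LYP/def2-SVP plus 4.3 kcal/mol stands for the one at B3LYP-D3(BJ)/def2-SVP, allowing 1.6 kcal/mol, that span's farthest reach from its median; what the margin covers is the shift's spread among the counted steps, not the error of either level. Worked on this step, -0.3 kcal/mol plus 4.3 kcal/mol makes 4.0 kcal/mol; the calculation at B3LYP-D3(BJ)/def2-SVP has 3.9 kcal/mol, a gap of 0.1 kcal/mol, inside the margin.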